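On the left of `COC(=O)C[C:1]#[N+:5][S-:3].C[C:6](C=O)=[CH2:2]>>COC(=O)C[C:1]1=[N:5][S:3][CH2:2][C@:6]1(C)C=O`, C1 carries a methylene group that leads to the ester group, and C1 is bonded to N5, which is bonded to S3. In the other partner, C6 bears a methyl group and a formyl group and is double-bonded to C2, a bare methylene end.

Which bonds have to change? Two bonds form, C1-C6 and S3-C2, while C1-N5 drops from a triple to a double bond and C6-C2 drops to a single bond. The product holds a five-membered ring. As drawn, from left to right, this step is a 1,3-dipolar cycloaddition of a nitrile sulfide to an alkene.

What height of barrier and what energy of reaction should one look for? The forecaster reasoned that the dipole would be high in energy and weakly bound, and that the addition would be easy and strongly downhill. It reasoned that the quaternary center forming at C6 should add slightly to the barrier. The forecaster argued that two strong sigma bonds would replace a weak sulfur-nitrogen pi interaction and an alkene pi bond, and that the new ring would be partly conjugated.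

How high is the climb, then? What follows is electronic energy at ωB97M-V/def2-TZVP on geometries from B3LYP-D3(BJ)/def2-SVP in the gas phase wherever nothing else is named, with each barrier counted from the separated molecules. The step has a barrier of 2.8 kcal/mol in electronic energy above the separated molecules at ωB97M-V/def2-TZVP//B3LYP-D3(BJ)/def2-SVP in the gas phase. The blind forecast of 12.0 kcal/mol for the barrier in electronic energy above the separated molecules at ωB97M-V/def2-TZVP//B3LYP-D3(BJ)/def2-SVP in the gas phase was 9.2 kcal/mol too high.

What does the kind of energy do to that figure? With zero-point energy included, the step shows a barrier of 3.9 kcal/mol in electronic energy with zero-point energy above the separated molecules at ωB97M-V/def2-TZVP//B3LYP-D3(BJ)/def2-SVP in the gas phase. Enthalpy brings a barrier of 3.3 kcal/mol in enthalpy above the separated molecules at ωB97M-V/def2-TZVP//B3LYP-D3(BJ)/def2-SVP in the gas phase. Free energy brings a barrier of 17.7 kcal/mol in free energy (harmonic, 1 atm) above the separated molecules at ωB97M-V/def2-TZVP//B3LYP-D3(BJ)/def2-SVP in the gas phase. A separate treatment of the low modes gives a barrier of 18.1 kcal/mol in free energy (low modes after Grimme, 1 atm) above the separated molecules at ωB97M-V/def2-TZVP//B3LYP-D3(BJ)/def2-SVP in the gas phase.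

Does the reference state matter as well? A standard state for dissolved species is the reference concentration at which each species is taken to stand, a molar one in place of a fixed pressure. On that footing the harmonic treatment gives a barrier of 15.8 kcal/mol in free energy (harmonic, 1 M) above the separated molecules at ωB97M-V/def2-TZVP//B3LYP-D3(BJ)/def2-SVP in the gas phase. The low-mode treatment gives a barrier of 16.2 kcal/mol in free energy (low modes after Grimme, 1 M) above the separated molecules at ωB97M-V/def2-TZVP//B3LYP-D3(BJ)/def2-SVP in the gas phase.

From where is the climb counted? The two partners also form a complex at the reactant end of the path, and that minimum is a starting point of its own. Counted from there, the step shows a barrier of 11.4 kcal/mol in electronic energy above the complex of the two partners at ωB97M-V/def2-TZVP//B3LYP-D3(BJ)/def2-SVP in the gas phase. Enthalpy from the same zero gives a barrier of 10.6 kcal/mol in enthalpy above the complex of the two partners at ωB97M-V/def2-TZVP//B3LYP-D3(BJ)/def2-SVP in the gas phase. Free energy from the complex gives a barrier of 13.5 kcal/mol in free energy (harmonic, 1 atm) above the complex of the two partners at ωB97M-V/def2-TZVP//B3LYP-D3(BJ)/def2-SVP in the gas phase.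

Where does the step lead? The step has a reaction energy of -50.4 kcal/mol in electronic energy between the separate, relaxed molecules of the two sides at ωB97M-V/def2-TZVP//B3LYP-D3(BJ)/def2-SVP in the gas phase. The blind forecast of -46.0 kcal/mol for the reaction energy in electronic energy between the separate, relaxed molecules of the two sides at ωB97M-V/def2-TZVP//B3LYP-D3(BJ)/def2-SVP in the gas phase was 4.4 kcal/mol too high. The path has a reaction energy of -40.2 kcal/mol in electronic energy between the minima at the two ends of the path at ωB97M-V/def2-TZVP//B3LYP-D3(BJ)/def2-SVP in the gas phase. The same minima give a reaction energy of -29.3 kcal/mol in electronic energy between the minima at the two ends of the path at B3LYP-D3(BJ)/def2-SVP in the gas phase.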